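`N[C:1](=O)[CH2:3][CH2:4][OH:8]`

Student: What does a second hydroxy group on C4 do to this fragmentation, and how high are the two barriers?

Let us read the drawings before any number. The hydrogen member is `N[C:1](=O)[CH2:3][CH2:4][OH:8]`, and its whole reaction is `N[C:1](=O)[CH2:3][CH2:4][OH:8]>>[CH2:4]=[CH2:3].N[C:1](=O)[OH:8]`. The amide carbon C1 is bonded to the methylene carbon C3, C3 is bonded to C4, and C4 carries the hydroxy oxygen O8. Between reactant and products C1-O8 forms, C3-C1 breaks and C4-O8 breaks, and the products are drawn with a double bond between C3 and C4. The four reacting atoms C1, C3, C4 and O8 make up a ring of four atoms at the transition state. The hydroxy member is `N[C:1](=O)[CH2:3][CH:4](O)[OH:8]`, and its alkene product is `O[CH:4]=[CH2:3]`. The one change is the group on C4: a hydrogen in one reactant, a hydroxy group in the other. This group sits directly on an atom that gives up a bond, namely the one to O8.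

What would one expect from the structures alone? The forecaster reasoned that O8 would leave C4 with its electron pair, so that C4 should be short of electrons at the transition state. The forecaster argued that a lone pair of the extra hydroxy group could feed into C4 as the bond to O8 stretches, whereas the hydrogen was expected to offer no such help. The forecaster thought that the product side and the reactant side should each add a little in the same direction. The forecaster judged that donation inside a ring of four atoms would be weaker than in an open cation, so it expected a moderate advantage for the hydroxy member.

Now the energies, with their convention: unless something else is named, an energy here is an electronic energy at B3LYP-D3/TZVP in the gas phase, and a barrier is counted from the reactant as the data set optimised it on its own. The energies are the RGD1 data set's own, at B3LYP-D3/TZVP; the set assigned each saddle point to its reaction with a trained classifier and reports no path followed from any of them at a DFT level; bond orders and charges are ours, at B3LYP-D3(BJ)/def2-SVP on the data set's geometries. For the effect of the change the calculation gives this result: the barrier in electronic energy at B3LYP-D3/TZVP in the gas phase (above the reactant as the data set optimised it on its own) of the hydroxy member lies 3.0 kcal/mol below that of the hydrogen member. On which member sits where: the blind forecast that the hydroxy member would have the lower barrier holds: the barrier in electronic energy at B3LYP-D3/TZVP in the gas phase (above the reactant as the data set optimised it on its own) for the hydrogen member, 74.0 kcal/mol, is higher than that for the hydroxy member, 71.0 kcal/mol. On the size of the gap: the blind forecast of 5.0 kcal/mol for the gap by which the hydroxy member would lie below the other, both barriers taken in electronic energy at B3LYP-D3/TZVP in the gas phase (above the reactant as the data set optimised it on its own), came out 2.0 kcal/mol too large, which counts as a hit.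

Next we look at the two transition states, and for that one definition is needed: the charges are IAO charges and the bond orders are of Wiberg's kind, in the IAO basis, at B3LYP-D3(BJ)/def2-SVP on the data set's geometries. The group stands on C4. The bond to ask about is C4-O8, and the calculation finds that the share of its change in bond order that C4-O8 has made at the transition state of the hydroxy member, 75%, is larger than that at the transition state of the hydrogen member, 60%. For the carbon-carbon bond on the other side of the ring, the calculation finds that the share of its change in bond order that C3-C1 has made at the transition state of the hydroxy member, 39%, is smaller than that at the transition state of the hydrogen member, 51%. Within the hydroxy member, C4-O8 is further along than C3-C1 at the transition state of the hydroxy member, and C1-O8 is further along than C3-C1 at the transition state of the hydroxy member. As to position, the transition state is central in both members. Several quantities are alike: the two members are about the same in the share of its change in bond order that C1-O8 has made, the charge on C1 and the charge on C3, all at the transition state.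

The charges on the two atoms of the breaking carbon-oxygen bond remain. At the carbon, the calculation gives that the charge on C4 at the transition state of the hydrogen member, -0.07 e, is more negative than that at the transition state of the hydroxy member, 0.26 e. At the oxygen, it gives that the charge on O8 at the transition state of the hydrogen member, -0.57 e, is more positive than that at the transition state of the hydroxy member, -0.65 e. For the product side, the calculation finds that the reaction energy in electronic energy at B3LYP-D3/TZVP in the gas phase (between the molecules of the two sides, each as the data set optimised it on its own) for the hydrogen member, 19.0 kcal/mol, is lower than that for the hydroxy member, 25.3 kcal/mol. At this level, the forecaster's guess that the product side and the reactant side would both favour the hydroxy member does not hold.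

Does the charge on O8 at the transition state go along with the barrier in this pair? In this pair the lower barrier in electronic energy at B3LYP-D3/TZVP in the gas phase goes with the more negative charge on O8 at the transition state.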